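`[CH:6]#[N+:9][NH-:2].COc1ccccc1C[C:1]#[CH:7]`

Take the five atoms C1, C7, C6, N9 and N2: they make up the ring in which the bonds change in `[CH:6]#[N+:9][NH-:2].COc1ccccc1C[C:1]#[CH:7]>>COc1ccccc1C[c:1]1[nH:2][n:9][cH:6][cH:7]1`. As drawn, from left to right, this step is a 1,3-dipolar cycloaddition of a nitrile imine to an alkyne. Partner A is `[CH:6]#[N+:9][NH-:2]`, which bears N2, C6 and N9, and partner B is `[CH:7]#[C:1]Cc1ccccc1OC`, which bears C1 and C7.

Read the drawing with me. Two bonds form, C6-C7 and N2-C1, and these close the ring. C6-N9 is drawn as a triple bond in partner A and C7-C1 as a triple bond in partner B, and in the product both stand inside the ring. What sits on these atoms? C6, C7 and N2 each carry one hydrogen, and C1 carries a methylene group joined to a benzene ring, with a methoxy group next to the point of attachment. Carry two questions with you: how far have the new bonds come at the transition state, and what does the climb there cost?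

How long are the new bonds at the saddle point? The optimised structure has 2.30 Å for C6-C7 and 2.46 Å for N2-C1 at the transition state. Compare those with a C6-C7 distance of 1.42 Å at the product end of the path and an N2-C1 distance of 1.36 Å. What about the bond orders? The charges are IAO charges and the bond orders are of Wiberg's kind, in the IAO basis, at B3LYP-D3(BJ)/def2-SVP. Here the bond order of C6-C7 at the transition state, 0.25, is larger than that of N2-C1, 0.18. The bonds of the two partners show C6-N9 with a bond order of 2.12 at the transition state, C7-C1 with a bond order of 2.63 and N9-N2 with a bond order of 1.50.

How far along is each new bond? C6-C7 has covered 18% of the way to its product bond order, and N2-C1 has covered 14% of the way to its product bond order. At the transition state, C6-C7 and N2-C1 are about equally far along. Where does that put the saddle point between the two ends? The two forming bonds have made 16% of their change in bond order on average at the transition state, and the saddle point is early. Is there an intermediate on the way? The path runs in one stage.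

Now for the energies. The setting, unless another is named: free energy (low modes after Grimme, 1 M), ωB97M-V/def2-TZVP//B3LYP-D3(BJ)/def2-SVP, the gas phase, with a barrier measured from the complex of the two partners. Which partner gives electrons? The gap from the HOMO of partner B to the LUMO of partner A at B3LYP-D3(BJ)/def2-SVP, 5.4 eV, is smaller than the gap from the HOMO of partner A to the LUMO of partner B at B3LYP-D3(BJ)/def2-SVP, 6.3 eV. At the saddle point you find a net charge of 0.02 e on partner A at the transition state and a net charge of -0.02 e on partner B at the transition state. What does it cost to bend each partner into shape? The electronic distortion energy of partner B at B3LYP-D3(BJ)/def2-SVP in the gas phase, 5.4 kcal/mol, is smaller than that of partner A, 10.7 kcal/mol. The 10.7 kcal/mol of electronic energy to distort partner A, the 5.4 kcal/mol of electronic energy to distort partner B and the electronic interaction energy of -11.3 kcal/mol between them add up to the barrier of 4.8 kcal/mol in electronic energy above the separated molecules at B3LYP-D3(BJ)/def2-SVP in the gas phase.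

How high is the barrier, then? The calculation gives a 14.6 kcal/mol barrier in free energy (low modes after Grimme, 1 M) above the complex of the two partners at ωB97M-V/def2-TZVP//B3LYP-D3(BJ)/def2-SVP in the gas phase. And where does the step end? The path closes with a -98.6 kcal/mol reaction energy in free energy (low modes after Grimme, 1 M) between the minima at the two ends of the path at ωB97M-V/def2-TZVP//B3LYP-D3(BJ)/def2-SVP in the gas phase.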